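`c1c([NH:8][C:5]([C:1](=[O:9])[NH:4][c:2]2c3c(ccc(c3)OC)nc(C)[cH:7]2)=[O:6])cc(cc1C)C`

A: The moving part is the bond C1-N4, between the carbonyl carbon C1 and the amide nitrogen N4 of this molecule: `c1c([NH:8][C:5]([C:1](=[O:9])[NH:4][c:2]2c3c(ccc(c3)OC)nc(C)[cH:7]2)=[O:6])cc(cc1C)C`

B: No bond forms or breaks: this is a turn about the carbon-nitrogen bond of an N-aryl amide. N4 carries H4 and, through C2, the quinoline ring with its methoxy and methyl groups, while C1 carries O9 and the neighbouring carbonyl C5 with O6, whose nitrogen holds H8 and a phenyl ring bearing methyl groups.

A: Where do the geometries and energies come from?

B: Energies and geometries stem from a neural network potential named OrbMol v2.

A: And how did the forecaster reason?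

B: The forecaster saw the structures, the kind of step and a remark on the starting form, and no number. It took C1-N4 for an amide bond whose partial double character was strengthened by the electron-poor carbonyl at C5, while the quinoline ring, turned out of plane by its peri hydrogen, competed only mildly for the nitrogen lone pair. In the starting form it placed H4 beside O9 and the ring on the side of C5, a less favoured arrangement in which the ring crowded O6 and the stabilising contact between H4 and O6 was missing. In the final form it pictured H4 reaching toward O6 and H8 doing the same with O9, the familiar contacts of flat oxalyl diamides, with the ortho hydrogen of the ring resting mildly against O9. It therefore judged the step clearly downhill. It took the usual rotation barrier of an aryl amide, counted from the more stable form, and subtracted the height of the start above the end to reach its barrier. At the saddle it pictured the lone pair perpendicular to the carbonyl system, the nitrogen beginning to pyramidalise and the axis stretching toward a single bond between acyl carbon and nitrogen.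

A: What did the calculation find?

B: The zero is the first minimum, in gas-phase electronic energy. It located a saddle point 12.4 kcal/mol above the start. The path began from one initial conformer. The end lies 12.8 kcal/mol below the start. That leaves a return barrier of 25.2 kcal/mol.

A: How did the forecast do on the energies?

B: On the barrier the forecaster said 11.5 kcal/mol, which is 0.9 kcal/mol too low. On end minus start the forecaster named -6.0 kcal/mol, which is 6.8 kcal/mol too high.

A: How do the groups on N4 travel?

B: H4 and C2 trade places: H4 is on the side of O9 in the starting form, C2 in the final form. The torsion O9-C1-N4-H4 reads 51° at the top of the barrier, against about -10° in the starting form and about 180° in the final form. The dihedral angle O9-C1-N4-C2 is about -170° in the starting form, -69° at the top of the barrier and about 0° in the final form. At the top of the barrier both groups on N4 lean toward O9, one on each face of the carbonyl plane.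

A: What happens to the axis and its atoms?

B: C1-N4 passes from 1.38 Å in the starting form to 1.44 Å at the top of the barrier and to 1.35 Å in the final form. The forecast of 1.43 Å for the axis at the saddle point turned out 0.01 Å too short. C1-O9 stands at 1.20 Å at the top of the barrier, against 1.21 Å in the starting form and 1.22 Å in the final form. In the starting form the total of the bond angles around N4 is 358°, at the top of the barrier about 330°, in the final form 360°.

A: What of the contacts between the amides?

B: At the top of the barrier the distance H4···O6 comes to 3.5 Å; it is 4.3 Å in the starting form and 2.1 Å in the final form. At the top of the barrier the contact H8···O9 reads 2.2 Å; it is 3.5 Å in the starting form and 2.1 Å in the final form.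

A: Does anything else turn?

B: A turn about C2-N4 comes with the motion. At the top of the barrier the twist about C2-N4 (zero when flat) comes to about 65°; it is about 60° in the starting form and about 5° in the final form. A turn about C1-C5 comes with the motion.

A: What did the source learn from?

B: OrbMol v2 mimics ωB97M-V with def2-TZVPD.

A: And what lay outside the search?

B: Just one of the two paths over the top was followed.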